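I start with what is drawn. One reactant is `CC(=O)[N-:5][N+:4](C)=[CH2:1]`. C1 is a methylene carbon, double-bonded to N4. N4 carries a methyl group and the formal positive charge. Next to it sits N5, with the formal negative charge and an acetyl group. The other reactant is `C[C:3](C#N)=[CH2:2]`. C2 is a methylene end as well. C3 carries a methyl group and a cyano group.

Now the product, `CC(=O)[N:5]1[N:4](C)[CH2:1][CH2:2][C@:3]1(C)C#N`. I trace the ring: N5, N4, C1, C2, C3, and back to N5. Five atoms, so a five-membered ring closes. Two bonds are new. C1-C2 forms, joining the two methylene carbons. N5-C3 forms, and it puts the acylated nitrogen on the carbon that holds methyl and cyano. C1-N4 drops to a single bond. C2-C3 drops to a single bond. Both formal charges are gone in the product. C3 now has four different neighbours and is a stereocentre.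

The saddle point of this step is of the exo shape. Its geometry, and the geometries of the minima on both sides, were optimised at B3LYP-D3(BJ)/def2-SVP in the gas phase. All other levels are single points on those same structures.

What do I want to know? How high is the barrier at the level of the geometries? What does each of the other levels do to that number? And how does the reaction energy come out from level to level?

I need a convention before any energy. Here it is: barriers are counted from the separated molecules; unless something else is named they are given in electronic energy, in the gas phase, at B3LYP-D3(BJ)/def2-SVP.

Shifts come before absolute values. I begin with the level nearest in name: going from B3LYP-D3(BJ)/def2-SVP to B3LYP-D3(BJ)/def2-TZVP//B3LYP-D3(BJ)/def2-SVP, in electronic energy in the gas phase, raises the barrier, counted from the separated molecules, by 4.5 kcal/mol. Then I take the next level by name: going from B3LYP-D3(BJ)/def2-SVP to ωB97M-V/def2-TZVP//B3LYP-D3(BJ)/def2-SVP, in electronic energy in the gas phase, raises the barrier, counted from the separated molecules, by 7.2 kcal/mol. The remaining level is treated the same way: going from B3LYP-D3(BJ)/def2-SVP to ωB97X-D/def2-TZVP//B3LYP-D3(BJ)/def2-SVP, in electronic energy in the gas phase, raises the barrier, counted from the separated molecules, by 7.0 kcal/mol.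

Now the barriers themselves, in the same order. My starting value is a barrier in electronic energy above the separated molecules at B3LYP-D3(BJ)/def2-SVP in the gas phase that comes to 4.7 kcal/mol. For the second entry the calculation gives a barrier in electronic energy above the separated molecules at B3LYP-D3(BJ)/def2-TZVP//B3LYP-D3(BJ)/def2-SVP in the gas phase that comes to 9.2 kcal/mol. Next in line I note a barrier in electronic energy above the separated molecules at ωB97M-V/def2-TZVP//B3LYP-D3(BJ)/def2-SVP in the gas phase that comes to 11.9 kcal/mol. The series of barriers closes with a barrier in electronic energy above the separated molecules at ωB97X-D/def2-TZVP//B3LYP-D3(BJ)/def2-SVP in the gas phase that comes to 11.8 kcal/mol.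

The reaction energies get their own pass, same order again. For ring closure I find a reaction energy in electronic energy between the separate, relaxed molecules of the two sides at B3LYP-D3(BJ)/def2-SVP in the gas phase that comes to -42.2 kcal/mol. The next single point yields a reaction energy in electronic energy between the separate, relaxed molecules of the two sides at B3LYP-D3(BJ)/def2-TZVP//B3LYP-D3(BJ)/def2-SVP in the gas phase that comes to -33.9 kcal/mol. Then stands a reaction energy in electronic energy between the separate, relaxed molecules of the two sides at ωB97M-V/def2-TZVP//B3LYP-D3(BJ)/def2-SVP in the gas phase that comes to -45.3 kcal/mol. The final entry is a reaction energy in electronic energy between the separate, relaxed molecules of the two sides at ωB97X-D/def2-TZVP//B3LYP-D3(BJ)/def2-SVP in the gas phase that comes to -43.3 kcal/mol.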